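Which bonds between the named atoms have to be made and broken across this reaction: `CS[C:2](=[S:5])[O:9][CH2:7][CH2:8]c1cccc(F)c1>>CS[C:2]([SH:5])=[O:9].Fc1cccc([CH:8]=[CH2:7])c1`?

As drawn, from left to right, this step is a Chugaev elimination.

One bond is new on the product side, H8-S5, and two are gone, H8-C8 and C7-O9. H8 passes from C8 to S5, and O9 parts from C7.

What happens to the other bonds among these atoms? C8-C7 rises to a double bond. O9-C2 rises to a double bond. C2-S5 drops to a single bond.

What is the molecule on the left? It is a xanthate. C2 carries a methylsulfanyl group, the thione sulfur S5 and O9, and O9 links it to the methylene carbon C7. C7 is bonded to C8, and C8 carries H8, a second hydrogen and a fluorophenyl ring, with the fluorine meta to the side chain.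

What stands on the right? Two separate molecules. One is a dithiocarbonate: C2 bears the methylsulfanyl group, a carbonyl oxygen O9 and S5, which now carries the former H8. The other is a fluorostyrene, with C8 and C7 as the vinyl group on the fluorinated ring and C7 as its terminal methylene.

What shape do the reacting atoms take at the transition state? H8, S5, C2, O9, C7 and C8 form a ring of six atoms.

Reaction energies are differences between the separate, relaxed molecules of the two sides; electronic energies in the gas phase are used throughout; both levels are run on one set of geometries, from B3LYP-D3(BJ)/def2-SVP. For this step the calculation gives a reaction energy of 13.9 kcal/mol at B3LYP-D3(BJ)/def2-SVP and of 12.4 kcal/mol at ωB97M-V/def2-TZVP: the reaction energy shifts by -1.5 kcal/mol. Within the class, over 148 counted steps, the shift has its median at -2.2 kcal/mol; -3.2 kcal/mol to -0.7 kcal/mol holds eight of ten; among those counted, this step lies inside that span. With a further step of this class in hand, the class's rule gives that step's reaction energy at ωB97M-V/def2-TZVP as the one at B3LYP-D3(BJ)/def2-SVP less 2.2 kcal/mol, allowing 1.5 kcal/mol, as far as that span reaches from the median; such a margin covers the move from one level to the other and says nothing of the error left at the second. For this step the rule yields 13.9 kcal/mol less 2.2 kcal/mol, that is 11.7 kcal/mol, where ωB97M-V/def2-TZVP gives 12.4 kcal/mol, a gap of 0.7 kcal/mol, inside the margin.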